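`C[C:4](C)(c1cccc([N+](=O)[O-])c1)[C:9](=[O:1])[N-:2][Cl:7]`

C4-N2 has to be made, and C4-C9 and N2-Cl7 have to be broken, in the step `C[C:4](C)(c1cccc([N+](=O)[O-])c1)[C:9](=[O:1])[N-:2][Cl:7]>>C[C:4](C)(c1cccc([N+](=O)[O-])c1)[N:2]=[C:9]=[O:1].[Cl-:7]`. As drawn, from left to right, this step is a Hofmann rearrangement of an N-haloamide anion to an isocyanate and a halide ion.

Read the reactant `C[C:4](C)([C:9](=[O:1])[N-:2][Cl:7])c1cccc([N+](=O)[O-])c1` atom by atom. C4 is a carbon with four carbon neighbours: two methyl groups, the ring and C9. The ring carries a nitro group meta to C4. C9 is the carbonyl carbon, double-bonded to O1 and single-bonded to N2. N2 bears the formal negative charge and holds Cl7. In the isocyanate `C[C:4](C)([N:2]=[C:9]=[O:1])c1cccc([N+](=O)[O-])c1`, C4 is bonded to N2, N2 is bonded to C9, and C9 still holds O1. The chlorine has gone off as the chloride ion `[Cl-:7]`. C9-N2 rises to a double bond. So C4 has changed partner, from C9 to N2, and the negative charge has left with Cl7. Each of the three bonds named at the outset touches C4 or N2, and the two methyl groups and the ring stay on C4 as drawn.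

Two conventions come in here. The setting, unless another is named: electronic energy, B3LYP-D3(BJ)/ma-def2-SVP (with p functions on hydrogen), a conductor-like polarizable continuum model of water, with a barrier measured from the minimum at the reactant end of the path; the geometries were optimised in that medium too. The bond orders are of Wiberg's kind, in the IAO basis. The atoms to follow are C4, N2, C9 and Cl7, through the three distances between them. Once 1% of the stretch of the path in which the bonds change lies behind, the electronic energy at B3LYP-D3(BJ)/ma-def2-SVP (with p functions on hydrogen) in a conductor-like polarizable continuum model of water has come to 4.1 kcal/mol above the minimum at the reactant end of the path; C4-N2 measures 2.40 Å (bond order 0.03), C4-C9 measures 1.62 Å (0.83), N2-Cl7 measures 1.96 Å (0.84).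

The next thing to place is the saddle point. Where does the transition state lie? 31% of the stretch of the path in which the bonds change lies before the transition state. Early or late is judged here by the bond orders: on average the three forming and breaking bonds have come 41% of their way at the transition state (early under 40%, late over 60%), which makes it central; the place on the way, in per cent of the stretch, is a second measure.

How high is that transition state? The climb comes out as a 13.5 kcal/mol barrier in electronic energy above the minimum at the reactant end of the path at B3LYP-D3(BJ)/ma-def2-SVP (with p functions on hydrogen) in a conductor-like polarizable continuum model of water. Beside it stands a 22.3 kcal/mol barrier in electronic energy above the minimum at the reactant end of the path at ωB97M-V/def2-TZVP//B3LYP-D3(BJ)/ma-def2-SVP (with p functions on hydrogen) in a conductor-like polarizable continuum model of water.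

The next matter is the sequence of C4-N2, C4-C9 and N2-Cl7. Do they change together or one after the other? Along the path C4-N2 lags behind N2-Cl7, and along the path C4-N2 lags behind C4-C9. How far along the stretch is each of them half changed? N2-Cl7 is half changed at 27% of the stretch of the path in which the bonds change; C4-C9 is half changed at 35% of that stretch; C4-N2 is half changed at 60% of that stretch. How does N2-Cl7 stand against the other two at the transition state? At the transition state, C4-N2 is less advanced than N2-Cl7, and at the transition state, N2-Cl7 is further along than C4-C9. Along the path the bonds change in one stage.

Now look again at N2, with C4 and Cl7 as its two partners. Once 74% of the stretch of the path in which the bonds change lies behind, the electronic energy at B3LYP-D3(BJ)/ma-def2-SVP (with p functions on hydrogen) in a conductor-like polarizable continuum model of water has come to 14.7 kcal/mol below the minimum at the reactant end of the path; C4-N2 measures 1.81 Å (bond order 0.63), C4-C9 measures 2.18 Å (0.10), N2-Cl7 measures 2.90 Å (0.01). At 74% of that stretch the path is not yet at its end: the energy there lies 32.2 kcal/mol above the minimum at the product end of the path. The calculation finds a reaction energy that comes to -46.9 kcal/mol in electronic energy between the minima at the two ends of the path at B3LYP-D3(BJ)/ma-def2-SVP (with p functions on hydrogen) in a conductor-like polarizable continuum model of water. With the geometries unchanged, a better level, ωB97M-V/def2-TZVP, gives this step a reaction energy of -39.6 kcal/mol.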